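How high a barrier stands between this aryl radical and the ring it can close?

The step, with labels on the reacting atoms, is drawn as `[c:6]1c(Cl)c(c(cc1N(C[CH:1]=[CH2:9])C(Nc1sc2c(ccc(c2)OC(F)(F)F)n1)=O)Cl)O>>c1cc(OC(F)(F)F)cc2c1nc(s2)NC(=O)N1C[C@H:1]([CH2:9])[c:6]2c(c(c(cc12)Cl)O)Cl`.

As drawn, the step is a five-membered ring closure by an aryl radical on an allyl group.

Which bonds have to change? In the reactant, C6 is the ring carbon with the open valence. C1 is the inner alkene carbon of the allyl group, and C9 is its terminal methylene carbon. C1-C6 forms, and C9-C1 turns into a single bond. The drawn structures show no bond that breaks. In the product, the open valence sits on C9.

What stands next to the reacting atoms? C6 lies between a ring carbon that carries a chlorine atom and the ring carbon that carries the nitrogen. That nitrogen also holds the allyl group and the carbonyl group of a urea, whose far side leads to a benzothiazole with a trifluoromethoxy group. C1 carries one hydrogen and is joined to the methylene group on that nitrogen.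

How far apart are the two carbons of the new bond at the saddle point? The optimised structure shows C1-C6 measuring 2.33 Å in the transition state, and the product has a C1-C6 separation of 1.52 Å in the path's last minimum.

And what of the alkene bond? The three structures give C9-C1 at 1.33 Å at the path's start, C9-C1 measuring 1.34 Å in the transition state and C9-C1 measuring 1.48 Å at the product end.

How high, then, is the transition state? For the energies, gas-phase electronic energy is meant, counted from the minimum on the reactant side. OrbMol v2 (a neural network potential) provided geometries and energies. Closing the ring takes a barrier that comes to 1.5 kcal/mol. One initial conformer underlies the barrier.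

Where does the step finish? The computed balance is a reaction energy that comes to -34.8 kcal/mol from start to end of the path. The potential aims to copy ωB97M-V/def2-TZVPD.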